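`FC(F)(F)[C:3]#[N+:9][S-:5].C/[CH:8]=[N:2]/c1ccc(Cl)cc1`

As drawn, the reacting carbon C3 of the first molecule carries a trifluoromethyl group, the reacting carbon C8 of the second carries a methyl group and one hydrogen, and the neighbouring N2 bears a para-chlorophenyl ring: `FC(F)(F)[C:3]#[N+:9][S-:5].C/[CH:8]=[N:2]/c1ccc(Cl)cc1>>C[C@H:8]1[S:5][N:9]=[C:3](C(F)(F)F)[N:2]1c1ccc(Cl)cc1`. The step drawn here, read from left to right, is a 1,3-dipolar cycloaddition of a nitrile sulfide to an imine. The nitrile sulfide `FC(F)(F)[C:3]#[N+:9][S-:5]` is a chain of three atoms, C3, N9 and S5, with a triple bond between C3 and N9, a formal positive charge on N9 and a formal negative charge on S5. In the imine `C/[CH:8]=[N:2]/c1ccc(Cl)cc1`, a double bond joins N2 and C8, and the methyl group and the aryl ring stand on opposite sides of it. The product `C[C@H:8]1[S:5][N:9]=[C:3](C(F)(F)F)[N:2]1c1ccc(Cl)cc1` is a single neutral molecule containing a five-membered ring of one sulfur, two nitrogen and two carbon atoms. Two bonds are new on the product side, and each joins an atom of one starting molecule to an atom of the other. C3-N2 forms between the nitrile carbon and the imine nitrogen. S5-C8 forms between the sulfur and the imine carbon. No bond drawn on the reactant side is gone outright. C3-N9 drops to a double bond, and N2-C8 drops to a single bond. The formal charges on N9 and S5 are absent from the product as drawn. C8 is a stereocentre there, drawn with one defined configuration. Both reaction energies are differences between the separate, relaxed molecules of the two sides, product side less reactant side; in this class two molecules become one; the geometries, the harmonic frequencies and the energies all come from one level, B3LYP-D3(BJ)/def2-SVP in the gas phase; each species counts as an ideal gas at 1 atm, 298.15 K. The correction of this step is +17.8 kcal/mol: its reaction energy is -47.1 kcal/mol in electronic energy and -29.3 kcal/mol in free energy. The entropy term alone comes to +15.2 kcal/mol: the product is one molecule where two moved and turned freely, and that motion is now vibration; beside the entropy term stands +2.6 kcal/mol of zero-point energy and thermal enthalpy. Over all 22,021 computed steps in which two molecules become one, whatever their class, none larger than 28 non-hydrogen atoms, around a median of +18.1 kcal/mol, four in five of the corrections lie from +16.1 kcal/mol to +19.7 kcal/mol; a step of an unknown class can go by this: add 18.1 kcal/mol to its electronic reaction energy, give or take 2.0 kcal/mol. That count is mostly of cycloadditions, though, and a whole class of any kind can lie outside its margin, often at about 15 kcal/mol. +17.5 kcal/mol is the median correction of 69 counted steps of this one class; four in five of them lie from +15.9 kcal/mol to +18.8 kcal/mol; this step's own correction lies inside that range. The finer rule puts the reaction energy in free energy of a further step of the class at its electronic reaction energy plus 17.5 kcal/mol, margin 1.6 kcal/mol (how far that range reaches from its median); what the margin covers is the correction's spread, not the error of a reaction energy. For this step the count of molecules alone leads to -29.0 kcal/mol, the calculation to -29.3 kcal/mol: a gap of 0.3 kcal/mol, inside the count's margin of 2.0 kcal/mol. With the class known, -47.1 kcal/mol plus 17.5 kcal/mol comes to -29.6 kcal/mol, which leaves 0.3 kcal/mol to the computed -29.3 kcal/mol, inside the class's margin of 1.6 kcal/mol; here the two rules come equally near.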